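Study notes on one step. The forecaster could see the structures and the list of bonds that change, and it could see no number of the calculation. Here is the step as drawn: `[CH2:1]=[N+:4]=[N-:7].C[C:2]#[C:5]C1OCCO1>>C[C:2]1=[C:5](C2OCCO2)[CH2:1][N:4]=[N:7]1`. The step drawn here, read from left to right, is a 1,3-dipolar cycloaddition of a diazo compound to an alkyne. Partner A is `[CH2:1]=[N+:4]=[N-:7]`, which bears C1, N4 and N7, and partner B is `C[C:2]#[C:5]C1OCCO1`, which bears C2 and C5.

Reading the drawing first. C1 is the methylene carbon of partner A, N4 is the middle nitrogen and N7 is the terminal one. In partner B the triple bond runs between C2 and C5. C2 carries a methyl group, and C5 carries a dioxolane ring through the carbon that sits between its two oxygens. C1-C5 and N7-C2 form, and C1, N4, N7, C2 and C5 end up in a ring of five atoms. C1-N4 drops to a single bond. C5-C2 drops to a double bond.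

Now the forecast, from the structures alone. The forecaster reasoned that neither end of the alkyne carried a strong withdrawing group. The forecaster thought the methyl group and the acetal carbon were at best weak in their effect. It expected the alkyne to get only moderate assistance from them, so it expected a barrier somewhat above that of a terminal or electron-poor alkyne. The forecaster concluded with one figure for that barrier above the complex of the two partners. The forecaster reasoned that the two forming bonds would be unequal at the transition state. It thought the nucleophilic carbon C1 would make C1-C5 the shorter bond and that N7-C2 would be the longer. The forecaster judged that both bonds would still be well beyond their final lengths while the alkyne was already bending. The forecaster concluded that the transition state would be central.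

Now the calculation. The setting, unless another is named: electronic energy, B3LYP-D3(BJ)/def2-TZVP//B3LYP-D3(BJ)/def2-SVP, the gas phase, with a barrier measured from the complex of the two partners. The path has a single stage, and the transition state on it has a single imaginary frequency of 427i cm-1. The calculation gives a 19.6 kcal/mol barrier above the complex of the two partners, in electronic energy at B3LYP-D3(BJ)/def2-TZVP//B3LYP-D3(BJ)/def2-SVP in the gas phase. The blind forecast of 19.5 kcal/mol for the barrier in electronic energy above the complex of the two partners at B3LYP-D3(BJ)/def2-TZVP//B3LYP-D3(BJ)/def2-SVP in the gas phase lies 0.1 kcal/mol under the calculated value and counts as a hit. For the step as a whole, the energy balance is a reaction energy of -45.7 kcal/mol between the minima at the two ends of the path, in electronic energy at B3LYP-D3(BJ)/def2-TZVP//B3LYP-D3(BJ)/def2-SVP in the gas phase.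

Next, the geometry of the saddle point. The optimised structure has C1-C5 measuring 2.23 Å at the transition state. The forecast of 2.25 Å for C1-C5 is 0.02 Å longer than the calculated value and counts as a hit. For the carbon-nitrogen bond being made, the same structure has N7-C2 measuring 2.39 Å. The forecast of 2.45 Å for N7-C2 is 0.06 Å longer than the calculated value and counts as a hit. The finished ring has C1-C5 measuring 1.49 Å at the product end of the path and N7-C2 measuring 1.44 Å.

How far along is the saddle point, then? The charges are IAO charges and the bond orders are of Wiberg's kind, in the IAO basis, at B3LYP-D3(BJ)/def2-SVP. The forming bonds stand at a C1-C5 bond order of 0.30 at the transition state and an N7-C2 bond order of 0.23. Within the dipole and the old triple bond there are a C1-N4 bond order of 1.33, a C5-C2 bond order of 2.50 and an N4-N7 bond order of 2.30. C1-C5 has made 29% of its change in bond order, and N7-C2 has made 21% of its change in bond order. On average the two forming bonds stand at 25% of their change in bond order, with a synchronicity of 0.84 at the transition state. The blind forecast that the transition state would be central does not hold: this is an early transition state. B3LYP-D3(BJ)/def2-TZVP puts this step's reaction energy too high: on the same geometries ωB97M-V/def2-TZVP gives -53.8 kcal/mol.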